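In the reaction `COC(=O)[C:6]([C:1](C(=O)C(F)(F)F)=[CH2:3])=[N+:4]=[N-:5]>>COC(=O)[C:6]1=[C:1](C(=O)C(F)(F)F)[CH2:3][N:5]=[N:4]1`, a methyl ester group sits on the diazo carbon C6, and C6 is bonded to the alkene carbon C1. C1 bears a ketone carbonyl group that carries a trifluoromethyl group, and the other alkene carbon, C3, is a methylene end with two hydrogens. The step drawn here, read from left to right, is a 1,5-electrocyclisation of a vinyldiazo compound to a 3H-pyrazole. The reactant is open-chained, and its diazo unit runs from C6 through N4 to N5, with a formal positive charge on N4 and a formal negative charge on N5. Together with the alkene, this unit makes a chain of five atoms in the sequence C3, C1, C6, N4, N5, whose two ends are the methylene carbon and the outer nitrogen. The step takes one molecule to one molecule, an isomer of the reactant. The new bond C3-N5 forms between those two ends. C3-C1 drops to a single bond, and C1-C6, drawn single in the reactant, rises to a double bond. The double bond that joins C6 to N4 in the reactant is drawn single in the product. What is new in the product is a five-membered ring of C6, C1, C3, N5 and N4 that carries no formal charges, in which C3 now bears N5 beside its two hydrogens. Geometries from B3LYP-D3(BJ)/def2-SVP; on them electronic energies in the gas phase, barriers from the reactant at its lowest located minimum. The barrier of this step: 28.6 kcal/mol at B3LYP-D3(BJ)/def2-SVP; 28.0 kcal/mol at B3LYP-D3(BJ)/def2-TZVP; the move, -0.6 kcal/mol. The 65 steps of its class computed alike show +0.1 kcal/mol in the median for that change, eight of ten between -0.6 kcal/mol and +0.3 kcal/mol: this step lies at the lower edge of that span. The class's median move is small, +0.1 kcal/mol, so it is the allowance that counts; for a next step of this class computed alike, add the class's median to its barrier at B3LYP-D3(BJ)/def2-SVP and allow 0.7 kcal/mol either way for the barrier at B3LYP-D3(BJ)/def2-TZVP: in the class itself that held for eight of ten or more of the steps. Two distances for this step: 0.6 kcal/mol between its barriers at B3LYP-D3(BJ)/def2-SVP and at B3LYP-D3(BJ)/def2-TZVP as they stand, 0.7 kcal/mol once the median is added (28.7 kcal/mol): the latter is within the allowance; here the barrier at B3LYP-D3(BJ)/def2-SVP taken as it is lies nearer than the sum. This step belongs to the 65 steps counted.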